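Notes to self on one tethered step. The forecaster thought of the tether the moment it saw the structures.

The step as drawn: `FC(F)(F)/[CH:1]=[CH:6]/COC/[CH:5]=[CH:3]/[CH:9]=[CH:2]/F>>FC(F)(F)[C@@H:1]1[C@@H:2](F)[CH:9]=[CH:3][C@H:5]2COC[C@H:6]21`.

The step drawn here, read from left to right, is an intramolecular Diels-Alder reaction.

Reading the drawing: C6 and C5 are linked through two methylene groups and an ether oxygen. C1 carries the trifluoromethyl group and C2 carries the fluorine. Two bonds form, C2-C1 and C5-C6. The new six-membered ring holds C1, C2, C9, C3, C5 and C6, and a five-membered ring containing the oxygen shares C5 and C6 with it. C9 and C3 take part in neither new bond. In the drawing, C9-C3 rises to a double bond, while C2-C9, C3-C5 and C1-C6 each drop to a single bond.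

The forecaster reasoned that the tether would hold C5 and C6 near each other from the outset. It reasoned that the trifluoromethyl group on C1 would make C6 the end that engages the other unit first. The forecaster expected the fluorine on C2 and the trifluoromethyl group to slow C2-C1. So C5-C6 should be short at the transition state, and C2-C1 should stay clearly longer. The forecaster judged the transition state to be central. For the height of the barrier, the tether was thought to spare the cost of bringing the two ends together. The forecaster expected the trifluoromethyl group to activate the double bond between C1 and C6. It expected the fluorine on C2 to push the other way.

Now the calculation, starting with the geometry. The saddle point carries a single imaginary frequency of 439i cm-1, and the path runs in one stage. Take the tethered pair: the optimised structure has C5-C6 measuring 2.20 Å at the transition state, against C5-C6 measuring 1.56 Å at the product end of the path.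

The blind forecast of 2.12 Å for C5-C6 at the transition state is 0.08 Å shorter than the calculated value and counts as a hit.

The other forming bond comes out with C2-C1 measuring 2.33 Å, against C2-C1 measuring 1.53 Å at the product end of the path.

The blind forecast of 2.45 Å for C2-C1 at the transition state is 0.12 Å longer than the calculated value and counts as a hit.

Next, the motion across the saddle. Of the stretching of the two forming bonds in the imaginary mode, C2-C1 makes up 48%.

Bond orders are the next thing to look at, and by bond order is meant the Wiberg bond order in the IAO basis, by charge the IAO charge, at B3LYP-D3(BJ)/def2-SVP. The two new contacts stand at a bond order of 0.31 for C2-C1 at the transition state and a bond order of 0.36 for C5-C6. Along the four-carbon unit the calculation has a bond order of 1.46 for C2-C9, a bond order of 1.39 for C9-C3 and a bond order of 1.46 for C3-C5. The remaining carbon pair gives a bond order of 1.48 for C1-C6.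

How far have the new bonds come? C2-C1 has covered 32% of the way to its product bond order, and C5-C6 has covered 36% of the way to its product bond order. On average the two forming bonds stand at 34% of their change in bond order. The calculation also assigns a synchronicity of 0.94 at the transition state.

On the place of the saddle point along the path, the blind forecast that the transition state would be central does not hold: this is an early transition state.

Now the energies. Unless something else is named, barriers are counted from the reactant at its lowest located minimum and given in enthalpy, in the gas phase, at ωB97X-D/def2-SVP//B3LYP-D3(BJ)/def2-SVP. For the step as a whole, the calculation gives a -42.1 kcal/mol reaction energy in enthalpy between the reactant and the product, each at its lowest located minimum at ωB97X-D/def2-SVP//B3LYP-D3(BJ)/def2-SVP in the gas phase.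

The continuum models come next, one for each of the two media. Going from the gas phase to the SMD (solvation model based on density) continuum model of toluene at B3LYP-D3(BJ)/def2-SVP, in electronic energy, moves the barrier, counted from the reactant at its lowest located minimum, by 0.2 kcal/mol: the two values count as about the same. Going from the gas phase to the SMD (solvation model based on density) continuum model of acetonitrile at B3LYP-D3(BJ)/def2-SVP, in electronic energy, moves the barrier, counted from the reactant at its lowest located minimum, by 0.2 kcal/mol: the two values count as about the same.

That leaves the climb itself, compared across the functionals and basis sets. Keeping the structures of the saddle point and of the minima on both sides as B3LYP-D3(BJ)/def2-SVP gave them, the barrier in enthalpy above the reactant at its lowest located minimum in the gas phase is 20.4 kcal/mol at B3LYP-D3(BJ)/def2-SVP, 26.7 kcal/mol at B3LYP/6-31G(d), 24.4 kcal/mol at B3LYP-D3(BJ)/def2-TZVP, 21.4 kcal/mol at M06-2X/6-31G(d) and 23.9 kcal/mol at ωB97X-D/def2-SVP.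

The blind forecast of 23.0 kcal/mol for the barrier in enthalpy above the reactant at its lowest located minimum at ωB97X-D/def2-SVP//B3LYP-D3(BJ)/def2-SVP in the gas phase lies 0.9 kcal/mol under the calculated value and counts as a hit.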